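The forecaster's first thought was that an enol would add to a carbonyl group through a closed ring of reacting atoms. Let me fix the cast before I follow it. The two reactants are `C=[C:1]=[CH:6][OH:2]` and `[O:8]=[C:4](O)O`, and the product is `C=[C:1]([CH:6]=[O:2])[C:4](O)(O)[OH:8]`. To name them, partner A is `C=[C:1]=[CH:6][OH:2]`, which bears C1, O2, H2 and C6, and partner B is `[O:8]=[C:4](O)O`, which bears C4 and O8.

I read the drawn structures. C4-C1 forms. O8-H2 forms. O2-H2 breaks. The reacting atoms C1, C6, O2, H2, O8 and C4 make a ring of six atoms at the transition state. That much is plain from the drawing.

Now the forecast. The forecaster reasoned that the enol oxygen would push electron density through C6 onto C1. It reasoned that the two hydroxyl groups on C4 would blunt the carbonyl carbon as a site of attack. The forecaster thought that a carbon bearing three hydroxyl groups would be a poor trade for the carbonyl it came from. It expected the conjugated aldehyde in the product to repay only part of that cost. The climb was therefore expected to be costly. The forecaster judged that a step without a net release of energy should have a transition state resembling the product. It expected the proton to be stretched away from O2 while still some way from O8.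

I turn to the calculation, geometry first. I start with the carbon-carbon contact, and the optimised saddle point has C4-C1 measuring 2.02 Å at the transition state. Its endpoint is C4-C1 measuring 1.53 Å at the product end of the path.

Next the proton, on the side it is leaving. I find O2-H2 measuring 1.13 Å at the transition state. On that distance, the forecast of 1.15 Å for O2-H2 is 0.02 Å longer than the calculated value and counts as a hit.

Then the side it is going to. The same structure shows O8-H2 measuring 1.29 Å. The forecast of 1.30 Å for O8-H2 is 0.01 Å longer than the calculated value and counts as a hit.

Now I need an energy, and a convention for it: unless something else is named, an energy here is an electronic energy at ωB97M-V/def2-TZVP on geometries from B3LYP-D3(BJ)/def2-SVP in the gas phase, and a barrier is counted from the separated molecules. I take the geometry level as a side value, which is a barrier in electronic energy above the separated molecules at B3LYP-D3(BJ)/def2-SVP in the gas phase that comes to 17.6 kcal/mol. What does that climb consist of? In the calculation, the 30.5 kcal/mol of electronic energy to distort partner A, the 23.4 kcal/mol of electronic energy to distort partner B and the electronic interaction energy of -36.3 kcal/mol between them add up to the barrier of 17.6 kcal/mol in electronic energy above the separated molecules at B3LYP-D3(BJ)/def2-SVP in the gas phase. The value to commit to is a barrier in electronic energy above the separated molecules at ωB97M-V/def2-TZVP//B3LYP-D3(BJ)/def2-SVP in the gas phase that comes to 25.0 kcal/mol. Regarding this height, the blind forecast of 38.0 kcal/mol for the barrier in electronic energy above the separated molecules at ωB97M-V/def2-TZVP//B3LYP-D3(BJ)/def2-SVP in the gas phase lies 13.0 kcal/mol over the calculated value.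

One question is left: where on the path does the saddle point stand? I need bond orders, and the bond orders are of Wiberg's kind, in the IAO basis and the charges are IAO charges, at B3LYP-D3(BJ)/def2-SVP. For the carbon-carbon bond, C4-C1 stands at 46% of its change in bond order at the transition state. For the proton's new bond, O8-H2 stands at 38% of its change in bond order, and for its old one, O2-H2 stands at 37% of its change in bond order. Across the set, the three forming and breaking bonds have made 40% of their change in bond order on average. As to position, the blind forecast that the transition state would be late does not hold: the saddle point is central.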